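What do the drawn structures show? The hydrogen member is `[H]/N=C(\C)[NH:7][O:1][CH3:4]`, the methyl member `[H]/N=C(\C)[NH:7][O:1][CH2:4]C`. In both reactants N7 bears one hydrogen and an amidine carbon, and it is bonded to O1. O1 in turn is bonded to C4. In the products, `[H]/N=C(\C)[N@@H+:7]([O-:1])[CH3:4]` and `[H]/N=C(\C)[N@H+:7]([O-:1])[CH2:4]C`, C4 stands on N7, which is drawn with a positive formal charge, and O1 is drawn with a negative one.

Which bonds change? C4-N7 forms and C4-O1 breaks. N7 and O1 are bonded to each other on both sides, so at the saddle point the three reacting atoms make up a ring of three.

Where does the one change sit? It sits on C4 itself, the atom that gives up one bond and takes on another. In the hydrogen member C4 is a methyl carbon with three hydrogens. In the methyl member one of these hydrogens is replaced by a methyl group, and the group on oxygen is an ethyl group.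

What would one expect from this? The forecaster pictured the migrating carbon as electron-deficient at the transition state. It reasoned that an attached alkyl group would donate to this carbon and stabilise it. The forecaster judged that the outside of the three-membered arrangement would leave room for the added group. The ethyl-bearing member should therefore have the smaller climb, and the forecaster thought that the effect of one alkyl group would be real without being great.

How are the energies counted? Throughout, energies are given in electronic energy at B3LYP-D3/TZVP in the gas phase, unless something else is named, and a barrier is counted from the reactant as the data set optimised it on its own. The energies are the RGD1 data set's own, at B3LYP-D3/TZVP; the set assigned each saddle point to its reaction with a trained classifier and reports no path followed from any of them at a DFT level; bond orders and charges are ours, at B3LYP-D3(BJ)/def2-SVP on the data set's geometries.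

What does the change do to the barrier? The calculation gives this result: the barrier in electronic energy at B3LYP-D3/TZVP in the gas phase (above the reactant as the data set optimised it on its own) of the methyl member lies 1.1 kcal/mol below that of the hydrogen member. On which member it is: the blind forecast that the methyl member would have the lower barrier holds: the barrier in electronic energy at B3LYP-D3/TZVP in the gas phase (above the reactant as the data set optimised it on its own) for the hydrogen member, 75.6 kcal/mol, is higher than that for the methyl member, 74.5 kcal/mol. On the size of the gap: the blind forecast of 2.0 kcal/mol for the gap by which the methyl member would lie below the other, both barriers taken in electronic energy at B3LYP-D3/TZVP in the gas phase (above the reactant as the data set optimised it on its own), came out 0.9 kcal/mol too large, which counts as a hit.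

What do the two transition states show? Here by bond order is meant the Wiberg bond order in the IAO basis, by charge the IAO charge, at B3LYP-D3(BJ)/def2-SVP on the data set's geometries. The group stands on C4. The charge on that atom is the next thing to ask about, and the calculation finds that the charge on C4 at the transition state of the hydrogen member, -0.15 e, is more negative than that at the transition state of the methyl member, 0.01 e. The oxygen beside it carries a charge of -0.55 e on O1 at the transition state of the hydrogen member, against a charge of -0.57 e on O1 at the transition state of the methyl member.

How far have the two bonds at C4 changed? Across the pair, the two members are about the same in the share of its change in bond order that C4-N7 has made, the share of its change in bond order that C4-O1 has made and the charge on N7, all at the transition state. For the ethyl case, at the transition state of the methyl member, C4-N7 is less advanced than C4-O1. On the position of the saddle point, the transition state is central in both members.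

What of the product side? On the energy of the step as a whole, the reaction energy in electronic energy at B3LYP-D3/TZVP in the gas phase (between the molecules of the two sides, each as the data set optimised it on its own) for the hydrogen member, 18.7 kcal/mol, and that for the methyl member, 19.5 kcal/mol, are about the same.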